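`C[C@@:3]1(c2ccncc2)[CH2:9][C:8](=O)[O:4]1>>C[C:3](c1ccncc1)=[CH2:9].O=[C:8]=[O:4]`

`CCC[C@@:3]1(C)[CH2:9][C:8](=O)[O:4]1>>CCC[C:3](C)=[CH2:9].O=[C:8]=[O:4]`

The two reactions drawn here belong to one class: read from left to right, each is a loss of carbon dioxide from a beta-lactone ([2+2] cycloreversion to an alkene).

Same in both: a four-membered ring of C3, C9, C8 and O4. Going round it, C3 is bonded to C9, C9 to C8, C8 to O4, and O4 back to C3. C8 is the carbonyl carbon, with its second oxygen outside the ring, C9 is a ring methylene, and C3 is a quaternary carbon carrying a methyl group. Two ring bonds break, C9-C8 and C3-O4, and no bond forms between atoms that were apart. C9-C3 rises to a double bond. O4-C8 rises to a double bond as well.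

The one change is the remaining substituent on C3. In the 4-pyridyl member it is a pyridine ring, joined to C3 through the ring carbon opposite the nitrogen. In the propyl member it is a straight chain of three carbons, joined through its end carbon. Both groups are bonded directly to C3, a reacting atom that loses a bond. The products are carbon dioxide, made of C8, O4 and the carbonyl oxygen, and an alkene with C9 as its methylene end, while C3 keeps the methyl and the varied group.

The barriers are told in electronic energy, in the gas phase; for either member a barrier is the height above the reactant at its lowest located minimum; the energies at both levels rest on the geometries optimised at B3LYP-D3(BJ)/def2-SVP; no lower barrier is named where the two lie within 1.0 kcal/mol.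

The barriers at B3LYP-D3(BJ)/def2-SVP are 33.8 kcal/mol for the 4-pyridyl member and 33.5 kcal/mol for the propyl member: the two lie 0.3 kcal/mol apart, too close to call.

At ωB97M-V/def2-TZVP one finds a barrier of 39.5 kcal/mol for the 4-pyridyl member and of 38.0 kcal/mol for the propyl member, a gap of 1.5 kcal/mol with the propyl member as the lower.

Set against B3LYP-D3(BJ)/def2-SVP, ωB97M-V/def2-TZVP moves the 4-pyridyl member's barrier by +5.7 kcal/mol and the propyl member's by +4.5 kcal/mol; the propyl member's barrier less the 4-pyridyl member's makes a gap of -0.3 kcal/mol before the change and of -1.5 kcal/mol after, a move of 1.2 kcal/mol.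

Across 196 counted pairs of 106 reactions in this class, the sizes of the moves have these medians: 6.1 kcal/mol for a barrier, 0.8 kcal/mol for a gap; for eight of ten gaps the move is 2.0 kcal/mol or less; among the 151 pairs with a called gap at B3LYP-D3(BJ)/def2-SVP the order is the same at ωB97M-V/def2-TZVP for 119, the other way round for 4 and too close to call for 28; this pair is one of those counted.

If a further pair of this class is in question, the estimate of the gap at ωB97M-V/def2-TZVP is the gap at B3LYP-D3(BJ)/def2-SVP, to within 2.0 kcal/mol in eight cases of ten; a barrier by itself moves by 6.1 kcal/mol in the median, at least twice as far as a gap (0.8 kcal/mol); none of these numbers says how accurate either level is.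

This pair's own move of the gap, 1.2 kcal/mol, lies within the 2.0 kcal/mol of eight in ten; and an order that cannot be called at B3LYP-D3(BJ)/def2-SVP is called at ωB97M-V/def2-TZVP: the lower barrier is the propyl member's.

How often such an estimate holds was counted on some computed cases of the class; for further cases it may hold less often.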